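`CS(=O)(=O)[N:9]=[N+:1]=[N-:3].CN(C)/[CH:5]=[CH:8]/C=O`

Two bonds have to form, N9-C5 and N3-C8, in the step `CS(=O)(=O)[N:9]=[N+:1]=[N-:3].CN(C)/[CH:5]=[CH:8]/C=O>>CN(C)[C@H:5]1[N:9](S(C)(=O)=O)[N:1]=[N:3][C@@H:8]1C=O`. Nothing in the drawing breaks outright; C5-C8 drops to a single bond, and N9-N1 drops to a single bond as well. The step drawn here, read from left to right, is a 1,3-dipolar cycloaddition of an azide to an alkene. Partner A is `CS(=O)(=O)[N:9]=[N+:1]=[N-:3]`, which bears N1, N3 and N9, and partner B is `CN(C)/[CH:5]=[CH:8]/C=O`, which bears C5 and C8. N9 carries the methylsulfonyl group, C5 the dimethylamino group and C8 the aldehyde group, and the product `CN(C)[C@@H:5]1[C@@H:8](C=O)[N:3]=[N:1][N:9]1S(C)(=O)=O` holds a five-membered ring. Each new bond joins a terminal nitrogen of partner A to a carbon of partner B. The drawing leaves several matters open. Do N9-C5 and N3-C8 form in the same stage, and which of them has come further at the transition state? Which partner gives electrons to the other? How high is the barrier, and where does the step end?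

The optimised transition state has lengths of 2.39 Å for N9-C5 and 1.99 Å for N3-C8 at the transition state. For comparison, the new ring has N9-C5 at 1.52 Å at the product end of the path and N3-C8 at 1.48 Å. By bond order is meant the Wiberg bond order in the IAO basis, by charge the IAO charge, at B3LYP-D3(BJ)/def2-SVP. How far has each new bond come? The bond order of N9-C5 at the transition state, 0.16, is smaller than that of N3-C8, 0.47. In terms of progress, N9-C5 has made 18% of its change in bond order at the transition state, and N3-C8 has made 48% of its change in bond order. As for the sequence, along the path N9-C5 lags behind N3-C8, and along the path the bonds change in one stage. The bonds of the two partners stand at a C5-C8 bond order of 1.26 at the transition state and an N9-N1 bond order of 1.32. Where between the two ends of the path does this structure lie? This is an early transition state, and the two forming bonds have made 33% of their change in bond order on average at the transition state.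

Which way do the electrons run? Turning to the frontier orbitals, the gap from the HOMO of partner A to the LUMO of partner B at B3LYP-D3(BJ)/def2-SVP, 7.5 eV, is larger than the gap from the HOMO of partner B to the LUMO of partner A at B3LYP-D3(BJ)/def2-SVP, 3.7 eV. In the saddle-point structure, partner B has given up 0.36 e of charge at the transition state.

How high is the climb? The setting, unless another is named: free energy (harmonic, 1 M), ωB97M-V/def2-TZVP//B3LYP-D3(BJ)/def2-SVP, the gas phase, with a barrier measured from the complex of the two partners. The calculation gives a barrier that comes to 23.8 kcal/mol above the complex of the two partners, in free energy (harmonic, 1 M) at ωB97M-V/def2-TZVP//B3LYP-D3(BJ)/def2-SVP in the gas phase. The path closes with a reaction energy of -3.9 kcal/mol between the minima at the two ends of the path, in free energy (harmonic, 1 M) at ωB97M-V/def2-TZVP//B3LYP-D3(BJ)/def2-SVP in the gas phase.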